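`CCOC(=[O:6])[c:8]1sc(-c2ccncc2)[n:5][c:7]1-[c:4]1[cH:2]ccc[c:3]1[Cl:9]`

This molecule is built around a five-membered thiazole ring, with sulfur and N5 as its ring heteroatoms. A pyridine ring hangs from the thiazole carbon between sulfur and N5, C7 carries a benzene ring, and C8 carries an ethyl ester. Chlorine sits on C3 of the benzene ring, beside the carbon that joins the thiazole.

`CCOC(=[O:6])[c:8]1sc(-c2ccncc2)[n:5][c:7]1-[c:4]1[cH:2]ccc[c:3]1[Cl:9]`

The moving part is the C7-C4 bond, and the path I followed starts and ends with drawings that look alike. The source of geometries and energies is the neural network potential OrbMol v2. The pyridine ring and the ethyl group of the ester are passengers here, and my attention stays on the atoms around the joint. The step is a rotation about the bond between two aromatic rings, by way of the flat form. Around C7-C4, C8 bears an acyl carbon, N5 is bare, C3 bears a chlorine and C2 bears a hydrogen. In the flat form C8 lines up with C2, and N5 with C3. A second flat form, C8 beside C3, was left out.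

The forecaster saw only the drawing and the motion, and took this passage as the gentler of the two flat routes, since the chlorine never had to pass the ester. The five-membered ring splayed its outer bonds, which seemed to ease both contacts, yet the chlorine and the lone pair on N5 still looked set to repel each other at short range. On the other side, H2 was pictured pushing into the ester, which could not stay in the thiazole plane and had to turn away, giving up much of its conjugation. A weak attraction between H2 and an ester oxygen, the conjugation regained between the rings and some angle widening at C7 and C4 seemed to pay back only a little of that cost. For the start, the forecaster reasoned that the chlorine and the ester together held the rings well twisted, though short of perpendicular, as some conjugation stayed attractive. Adding the penalties and subtracting the regained conjugation gave the forecaster a moderate barrier.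

Now to the calculated path, beginning with the two rings. In the starting form the angle between the two ring planes is about 70°, at the top of the barrier 3°, in the final form about 75°. For the twist at the start the guess was 60°, about 10° too narrow. Next come the bond and angles at the joint. C7-C4 moves from 1.48 Å through 1.49 Å at the top of the barrier to 1.48 Å. At the top of the barrier the angle N5-C7-C4 comes to 118°; it is 119° in the starting form and 119° in the final form. At the top of the barrier the torsion angle C8-C7-C4-C3 comes to 174°. Then come the contacts on each side of the joint. Where C8 passes C2, the nearest approach is O6···H2 at 1.97 Å. At the top of the barrier, where N5 meets C3, N5···Cl9 is down to 2.84 Å. The potential was trained to reproduce ωB97M-V/def2-TZVPD. Each of these geometries carries an energy along the path. Numbers mean electronic energy, gas phase, with barriers from the starting minimum. The path passes through a saddle point 10.2 kcal/mol above the start. Only one starting conformer was followed. End minus start is 0.0 kcal/mol, too little to call one the lower. The forecast of 7.0 kcal/mol for the barrier was 3.2 kcal/mol too low.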